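`Fc1cc(F)cc([C:3]([O:1][CH2:2][C:8]#[CH:7])=[CH2:9])c1`

C9-C7 has to form and O1-C2 has to break, in this reaction: `Fc1cc(F)cc([C:3]([O:1][CH2:2][C:8]#[CH:7])=[CH2:9])c1>>Fc1cc(F)cc([C:3](=[O:1])[CH2:9][CH:7]=[C:8]=[CH2:2])c1`. The step drawn here, read from left to right, is a propargyl Claisen-type [3,3]-sigmatropic rearrangement to an allene.

Take the starting material, `[CH:7]#[C:8][CH2:2][O:1][C:3](=[CH2:9])c1cc(F)cc(F)c1`. It is an ether, and O1 carries two different arms. One arm is an enol unit: O1 sits on C3, and C3 is double-bonded to C9, a terminal methylene carbon with two hydrogens. C3 also bears the aryl ring. The other arm is a propargyl group: O1 sits on C2, a methylene carbon with two hydrogens, C2 is bonded to C8, and C8 is triple-bonded to C7, the alkyne end, which carries one hydrogen. The aryl ring is a phenyl ring with two fluorine atoms, both meta to the ring carbon bonded to C3. Those fluorine atoms sit on the ring, away from the reacting atoms. Among the reacting atoms, C3 alone carries a group other than hydrogen, and that group is the aryl ring.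

Now the product, `[CH2:2]=[C:8]=[CH:7][CH2:9][C:3](=[O:1])c1cc(F)cc(F)c1`. It is an aryl ketone with an allene on its chain. C3 still bears the aryl ring and is now the carbonyl carbon, with O1 as its oxygen. C9 is a methylene carbon between C3 and C7. C7 keeps its one hydrogen, C8 is the central carbon of the allene, and C2 is its terminal methylene carbon.

Getting from one to the other takes six bond changes in the same step. C9-C7 forms, which joins the methylene end of the enol unit to the alkyne end of the propargyl group. O1-C2 breaks, which cuts the propargyl group from the oxygen. C3-O1 rises to a double bond, and C9-C3 drops to a single bond. C2-C8 rises to a double bond, and the triple bond C8-C7 becomes a double bond. At the saddle point the reacting atoms form a ring of six atoms: O1, C2, C8, C7, C9 and C3.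

Counted from the minimum at the reactant end of the path, the energies are electronic, at B3LYP-D3(BJ)/def2-SVP in the gas phase; how far a bond has come is measured by the share made of its change in Wiberg bond order from end to end of the path. This step's barrier is 22.0 kcal/mol and its reaction energy -29.0 kcal/mol. At the saddle point C9-C7 measures 2.07 Å (bond order 0.41) and O1-C2 measures 1.66 Å (bond order 0.65). 36%: so far, on the mean, the two forming and breaking bonds have come at the saddle point; over 190 steps of the class, computed alike, the median is 38%, and the middle eight tenths run from 35% to 41%: this step lies at the lower edge of that span, within a point of its end. Halved at the median of their reaction energies, -24.2 kcal/mol, these steps show a median of 37% at the saddle points of the more downhill half and of 40% in the other half: in this class the bonds have come less far at the saddle points of the more downhill steps; this step is of the more downhill half. Its class beside two others computed alike, in the order of their median reaction energies; each gives that median and the median of how far the bonds have come at the saddle points: a 1,3-dipolar cycloaddition of a nitrile imine to an imine, 39 steps: -52.4 kcal/mol, 21%; this step's class, 190 steps: -24.2 kcal/mol, 38%; a 1,3-shift of a silyl group from carbon to oxygen, 136 steps: -7.9 kcal/mol, 54%. Within 3 points of the median of this step's class: there lie eight of ten or more of its steps, and so much a next step of the class has to allow for; less far the more downhill that next step is.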